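`O=[C:4]([N:3]=[N+:9]=[N-:1])[C:2]1(c2ccccc2)CC1>>[N:1]#[N:9].O=[C:4]=[N:3][C:2]1(c2ccccc2)CC1`

`COC[C:2]1([C:4](=O)[N:3]=[N+:9]=[N-:1])CC1>>COC[C:2]1([N:3]=[C:4]=O)CC1.[N:9]#[N:1]`

Read from left to right, both reactions drawn here are of one class: each is a Curtius rearrangement.

The single change between the two structures is the group on C2: a phenyl ring in the phenyl member, a methoxymethyl group in the methoxymethyl member. Each reactant is an acyl azide built on cyclopropane, a ring of three carbon atoms. C2 is the ring carbon that carries both the varied group and the carbonyl carbon C4; C4 bears the oxygen and N3, and the azide chain runs from N3 through N9 to N1. In both reactions one bond forms, C2-N3, and two break, C2-C4 and N3-N9. C4-N3 rises to a double bond, and N9-N1 becomes the triple bond of dinitrogen. The varied group sits directly on a reacting atom, C2, which gains the bond to N3 and loses the bond to C4. In the phenyl member it is attached through a ring carbon of the phenyl group; in the methoxymethyl member it is attached through a methylene carbon, with the ether oxygen one atom beyond it. The products of each reaction are dinitrogen, from N9 and N1, and an isocyanate in which N3 stands on C2 and C4 lies between N3 and the oxygen. The cyclopropane ring and the varied group remain on C2 in each isocyanate.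

Each structure is optimised at B3LYP-D3(BJ)/def2-SVP, and the harmonic frequencies are computed on it at the same level; two barriers that lie 1.0 kcal/mol or less apart count as too close to call; all barriers here come from one level, B3LYP-D3(BJ)/def2-SVP, in the gas phase; both members' barriers are counted from the reactant at its lowest located minimum; a free energy here means 298.15 K and an ideal gas at 1 atm for every molecule.

In electronic energy, the phenyl member has a barrier of 38.3 kcal/mol and the methoxymethyl member one of 41.2 kcal/mol: the phenyl member has the lower barrier, by 2.9 kcal/mol.

In free energy one finds a barrier of 34.6 kcal/mol for the phenyl member and of 37.4 kcal/mol for the methoxymethyl member; between the two lies a gap of 2.8 kcal/mol, the phenyl member being the lower.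

The barriers move by -3.7 kcal/mol for the phenyl member and by -3.8 kcal/mol for the methoxymethyl member between electronic energy and free energy; taken as the methoxymethyl member's barrier less the phenyl member's, the gap is +2.9 kcal/mol in electronic energy and +2.8 kcal/mol in free energy, a move of 0.1 kcal/mol.

Across 297 counted pairs of 203 reactions in this class, the sizes of the moves have these medians: 3.7 kcal/mol for a barrier, 0.4 kcal/mol for a gap; for eight of ten gaps the move is 0.6 kcal/mol or less; of the 146 pairs whose gap is called in electronic energy, the order in free energy is the same in 126, the reverse in none and too close to call in 20; this pair is one of those counted.

For a further pair of this class, the gap in electronic energy stands for the gap in free energy, give or take 0.6 kcal/mol in eight cases of ten; the barriers themselves move at least twice as far: 3.7 kcal/mol in the median against 0.4 kcal/mol; these numbers are on the change of the kind of energy alone, not on how true the harmonic treatment is.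

With 0.1 kcal/mol, the move of this pair's gap lies within the allowance of 0.6 kcal/mol; the order of the two holds, with the phenyl member the lower in electronic energy as in free energy.

How often such an estimate holds was counted on some computed cases of the class; for further cases it may hold less often.

Outside that comparison, on the same geometries, the more reliable ωB97M-V/def2-TZVP gives electronic barriers of 30.6 kcal/mol for the phenyl member and 32.3 kcal/mol for the methoxymethyl member.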